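`[H]/N=[CH:7]\[C:8](=C)/[C:4](C)=[N:3]\C`

C8 of the reactant bears a methylene end and stands between two imine carbons, C7 and C4: `[H]/N=[CH:7]\[C:8](=C)/[C:4](C)=[N:3]\C>>[H]/N=[CH:7]\[N:3](C)[C:4](C)=[C:8]=C`. In this step, as in every member of its class, a carbon-nitrogen bond forms, a carbon-carbon bond breaks, a carbon-carbon single bond becomes a double bond and a carbon-nitrogen double bond becomes a single bond; the members are steps that start from one molecule, all from a public data set and recomputed here. Membership goes by the changing bonds and by which of them share an atom, not by what else the molecule bears; the largest member has 10 non-hydrogen atoms.

What else sits at the reacting atoms? C7 bears one hydrogen and a double bond to an unlabelled nitrogen, which carries a hydrogen of its own. C4 bears a methyl group and its double bond to N3, and N3 bears a second methyl group. The reactant is an open chain with two imine groups, and the product is an isomer of it.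

Which bonds change, and between which atoms? C8-C7 breaks and C7-N3 forms in the same step, and C7 passes from a carbon partner to a nitrogen partner. C4-N3 drops to a single bond, and C4-C8 rises to a double bond. At the saddle point C7, C8, C4 and N3 form a ring of four atoms.

What is new in the product? N3 now bears three singly bonded partners: its methyl group, C4 and C7. That link makes the unit around C7 an amidine. C8 now bears two double bonds, one to C4 and one to the methylene end, and these make an allene.

Measured from the minimum at the reactant end of the path, the two barriers share one level, B3LYP-D3(BJ)/def2-SVP in the gas phase, which also gave geometries and harmonic frequencies; in this class one molecule passes through the saddle point. The energy that vibrations keep at absolute zero, the zero-point energy, differs between starting point and saddle point: that difference is added to the electronic barrier. For this step the calculation gives 88.5 kcal/mol in electronic energy and 85.0 kcal/mol with zero-point energy: its correction is -3.5 kcal/mol. Among 281 steps of this class the correction runs from -3.2 kcal/mol to -1.4 kcal/mol in four cases of five, with -2.1 kcal/mol as its median; the step told here lies under that range. To estimate a further step of this class, take 2.1 kcal/mol off its electronic barrier and expect to be within 1.1 kcal/mol, as for at least four in five counted steps. 88.5 kcal/mol less 2.1 kcal/mol leaves 86.4 kcal/mol; computed: 85.0 kcal/mol; the gap, 1.4 kcal/mol, lies outside the margin.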